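`C[C@H:3](c1ccco1)[c:9]1[n:6][o:5][c:8](=O)[o:4]1>>C[C@H:3](c1ccco1)[N:6]=[C:9]=[O:4].O=[C:8]=[O:5]`

`CC[C@@H:3](C)[c:9]1[n:6][o:5][c:8](=O)[o:4]1>>CC[C@@H:3](C)[N:6]=[C:9]=[O:4].O=[C:8]=[O:5]`

Each of the two reactions drawn here, read from left to right, is a loss of carbon dioxide from a dioxazolone to an isocyanate (the Lossen type).

In the 2-furyl member and the ethyl member alike, the reactant carries the same ring and undergoes the same bond changes. This ring is a dioxazolone: five atoms, namely two carbon atoms, one nitrogen atom and two oxygen atoms, with a carbonyl oxygen outside the ring. The ring runs through C9, N6, O5, C8 and O4; C9 is double-bonded to N6, and C8 carries the carbonyl oxygen. C3, a carbon atom bearing one hydrogen and one methyl group, is attached to the ring at C9. As drawn, one bond forms and three break: C3-N6 forms, while C3-C9, N6-O5 and C8-O4 break. C9-O4 rises to a double bond, and so does O5-C8. The one group that differs stands directly on C3, a reacting atom: the 2-furyl member has a furan ring bonded there through the ring carbon next to the furan oxygen, and the ethyl member has an ethyl group. The products are an isocyanate, in which C3 is bonded to the chain of N6, C9 and O4, and carbon dioxide, built from C8, O5 and the carbonyl oxygen.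

The geometries come from B3LYP-D3(BJ)/def2-SVP for both levels; electronic energy and the gas phase apply to every barrier here; no lower barrier is named where the two lie within 1.0 kcal/mol; a barrier means, for both members, the height above the reactant at its lowest located minimum. The 2-furyl member comes to a barrier of 35.9 kcal/mol at B3LYP-D3(BJ)/def2-SVP, the ethyl member to one of 36.8 kcal/mol, a gap of 0.9 kcal/mol: too close to call. At B3LYP-D3(BJ)/def2-TZVP, the 2-furyl member has a barrier of 32.5 kcal/mol and the ethyl member one of 33.6 kcal/mol; the 2-furyl member's is the lower by 1.1 kcal/mol. Between B3LYP-D3(BJ)/def2-SVP and B3LYP-D3(BJ)/def2-TZVP the two barriers move by -3.4 kcal/mol (the 2-furyl member) and -3.2 kcal/mol (the ethyl member); the gap, the ethyl member's barrier less the 2-furyl member's, goes from +0.9 kcal/mol to +1.1 kcal/mol: a move of 0.2 kcal/mol. For the 269 pairs counted in this class, which 190 reactions make up, barriers move by 4.1 kcal/mol in the median, gaps by 0.1 kcal/mol, each taken without its sign; in eight of ten pairs the gap moves by 0.3 kcal/mol at most; among the 63 pairs with a called gap at B3LYP-D3(BJ)/def2-SVP the order is the same at B3LYP-D3(BJ)/def2-TZVP for 49, the other way round for none and too close to call for 14; this pair is one of those counted. With a further pair of the class in view, the gap at B3LYP-D3(BJ)/def2-SVP carries over to B3LYP-D3(BJ)/def2-TZVP as it is, within 0.3 kcal/mol in eight cases of ten; against a gap's 0.1 kcal/mol, a barrier's own median move is 4.1 kcal/mol: twice as much or more; the 0.3 kcal/mol comes from the spread of the gaps' moves and says nothing of the error of either level. The gap of this pair moves by 0.2 kcal/mol, which lies within the 0.3 kcal/mol that covers eight cases of ten; and an order that cannot be called at B3LYP-D3(BJ)/def2-SVP is called at B3LYP-D3(BJ)/def2-TZVP: the lower barrier is the 2-furyl member's.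

How often such an estimate holds was counted on some computed cases of the class; for further cases it may hold less often.

With the geometries unchanged, a better level, ωB97M-V/def2-TZVP, gives barriers of 41.5 kcal/mol for the 2-furyl member and 40.9 kcal/mol for the ethyl member. By those values the two barriers are too close to rank.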